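Student: In `NCC(N)(N)N(N)N`, two nitrogen groups on neighbouring carbons swap places; how does that run, and how high is the climb?

Tutor: Let us read the drawing before anything else. The labelled reactant is `N[N:2](N)[C:9](N)(N)[CH2:6][NH2:1]`. C9 carries two amino groups, the nitrogen N2 and the methylene carbon C6. N2 itself bears two further amino groups. C6 is a plain methylene, and its only nitrogen is N1, a primary amino group. In the product `N[N:2](N)[CH2:6][C:9](N)(N)[NH2:1]` the two nitrogens have traded carbons. Four bonds are involved: C9-N2 breaks and C6-N1 breaks, while C6-N2 forms and C9-N1 forms. The reacting atoms C6, C9, N1 and N2 make a ring of four atoms at the transition state.

What would one expect from the drawing alone? A forecaster who saw only the structures reasoned that C9 would tolerate the departure of N2, since the two amino groups left on it should support a cation-like carbon. It thought that pulling N1 off the methylene would leave a carbon with no such support. The forecaster therefore expected N2 to swing over and C6-N2 to develop while C6-N1 would still be intact, with N1 moving to C9 afterwards. The forecaster pictured this as two stages over one saddle point. It argued that reactant and product should differ little in energy, so the saddle point should sit in the middle of the path. The help at C9 was expected to bring the cost of the exchange down from what such a swap would otherwise demand.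

Now to the computed path. Two conventions are needed: energies are given in electronic energy at B3LYP-D3(BJ)/def2-SVP in the gas phase, unless something else is named, and a barrier is counted from the minimum at the reactant end of the path; and the bond orders are of Wiberg's kind, in the IAO basis and the charges are IAO charges.

Look at the bond between C9 and N2, and compare it with the three others at the same place. 25% into the stretch of the path in which the bonds change, the electronic energy at B3LYP-D3(BJ)/def2-SVP in the gas phase stands at 37.6 kcal/mol above the minimum at the reactant end of the path; C9-N1 is 2.47 Å long (bond order 0.04), C6-N2 is 2.49 Å long (0.02), C9-N2 is 2.22 Å long (0.47), C6-N1 is 1.45 Å long (1.00).

On the sequence, along the path C9-N2 changes before C6-N2, and along the path C9-N2 changes before C6-N1. For the pair on the methylene carbon, the blind forecast that C6-N2 would change before C6-N1 along the path stays open: the calculation does not settle it.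

Where is the top? In the calculation the transition state lies at 58% of the stretch of the path in which the bonds change. The blind forecast that the transition state would be central holds: judged by how far the bond changes have come, the transition state is central. Regarding the form of the path, the forecast that the path would run in two stages does not hold: the path has a single stage.

How high is it? The path's own summit amounts to a barrier of 84.6 kcal/mol in electronic energy above the minimum at the reactant end of the path at B3LYP-D3(BJ)/def2-SVP in the gas phase. A single-point energy on the same geometries gives a barrier of 95.0 kcal/mol in electronic energy above the minimum at the reactant end of the path at ωB97M-V/def2-TZVP//B3LYP-D3(BJ)/def2-SVP in the gas phase. On the height, the blind forecast of 38.0 kcal/mol for the barrier in electronic energy above the minimum at the reactant end of the path at B3LYP-D3(BJ)/def2-SVP in the gas phase lies 46.6 kcal/mol under the calculated value.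

What remains is the product end, where the thing to inspect is how N1 stands to C9 and how N2 stands to C6. 100% into the stretch of the path in which the bonds change, the electronic energy at B3LYP-D3(BJ)/def2-SVP in the gas phase stands at 21.2 kcal/mol above the minimum at the reactant end of the path; C9-N1 is 1.73 Å long (bond order 0.83), C6-N2 is 1.46 Å long (0.99), C9-N2 is 2.60 Å long (0.03), C6-N1 is 2.39 Å long (0.02).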